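Exam question: for the step `C[S@@:3](=[O:7])[C:1]1(c2ccco2)CC[CH2:8]1>>C[S:3][OH:7].c1coc([C:1]2=[CH:8]CC2)c1`, how high is the barrier at each level of theory used, and by how much does each level differ from the level of the geometry?

H8-O7 has to form, and H8-C8 and C1-S3 have to break. C8-C1 rises to a double bond, and S3-O7 drops to a single bond. In the reactant `C[S@@:3](=[O:7])[C:1]1(c2ccco2)CC[CH2:8]1`, the sulfur atom S3 carries a methyl group, O7 and C1. C1 also carries the furan ring, and its ring neighbour C8 holds H8. The carbocycle of the reactant has four members, and the carbocycle of the product has four as well. H8 thus moves from C8 to O7, and S3 parts from C1. One molecule becomes two: S3 leaves with O7 and H8 as `CSO`, and the ring ends as `[CH:8]1=[C:1](c2ccco2)CC1`, with the furan ring still on C1.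

As drawn, from left to right, this step is a sulfoxide syn elimination.

The saddle point and the minima on both sides were optimised at B3LYP-D3(BJ)/def2-SVP, and every other level here is a single point on those geometries. What barrier and what reaction energy does the geometry's own level give? What do the two further levels give for each, and how large is the shift in the barrier?

Energies are given in electronic energy at B3LYP-D3(BJ)/def2-SVP in the gas phase and a barrier is counted from the reactant at its lowest located minimum, unless something else is named. The climb from the reactant to the saddle point comes out as a barrier of 24.4 kcal/mol in electronic energy above the reactant at its lowest located minimum at B3LYP-D3(BJ)/def2-SVP in the gas phase. Between the two sides, the calculation finds a reaction energy of 14.9 kcal/mol in electronic energy between the separate, relaxed molecules of the two sides at B3LYP-D3(BJ)/def2-SVP in the gas phase.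

Next comes M06-2X/6-311+G(d,p), taken as a single point. For the climb it yields a barrier of 34.0 kcal/mol in electronic energy above the reactant at its lowest located minimum at M06-2X/6-311+G(d,p)//B3LYP-D3(BJ)/def2-SVP in the gas phase. For the two sides there is a reaction energy of 13.6 kcal/mol in electronic energy between the separate, relaxed molecules of the two sides at M06-2X/6-311+G(d,p)//B3LYP-D3(BJ)/def2-SVP in the gas phase. In electronic energy in the gas phase, the change from B3LYP-D3(BJ)/def2-SVP to M06-2X/6-311+G(d,p)//B3LYP-D3(BJ)/def2-SVP raises the barrier, counted from the reactant at its lowest located minimum, by 9.6 kcal/mol.

The remaining single point is ωB97X-D/def2-SVP. For the climb it yields a barrier of 31.5 kcal/mol in electronic energy above the reactant at its lowest located minimum at ωB97X-D/def2-SVP//B3LYP-D3(BJ)/def2-SVP in the gas phase. For the two sides there is a reaction energy of 15.1 kcal/mol in electronic energy between the separate, relaxed molecules of the two sides at ωB97X-D/def2-SVP//B3LYP-D3(BJ)/def2-SVP in the gas phase. In electronic energy in the gas phase, the change from B3LYP-D3(BJ)/def2-SVP to ωB97X-D/def2-SVP//B3LYP-D3(BJ)/def2-SVP raises the barrier, counted from the reactant at its lowest located minimum, by 7.1 kcal/mol. Outside that comparison, ωB97M-V/def2-TZVP, which benchmarks usually find more accurate, gives this step a barrier of 40.0 kcal/mol and a reaction energy of +21.8 kcal/mol on the same geometries.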